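`COc1ccc([SiH2:6][C:8](C)=[O:9])cc1`

What changes at the reacting atoms of this step, and what reaction energy does the calculation give? Silicon Si6 of the reactant, `COc1ccc([SiH2:6][C:8](C)=[O:9])cc1`, carries two hydrogens and an aryl ring with a methoxy group para to the silicon, and its remaining bond runs to C8. C8 is a carbonyl carbon: it bears a methyl group and is double-bonded to O9, which has no other neighbour. The product, `COc1ccc([SiH2:6][O:9][C:8]C)cc1`, is an isomer of the reactant with the silyl group on O9 and a carbene carbon at C8, whose two bonded neighbours are O9 and the methyl carbon. The step drawn here, read from left to right, is a 1,2-shift of silicon from carbon to oxygen in an acylsilane. The Si6-O9 bond is new on the product side, and it gives O9 a second neighbour. The Si6-C8 bond is gone on that side. The C8-O9 bond drops to a single bond, drawn double on the left and single on the right. Neither side carries a formal charge, and each side is a single molecule. C8 has no hydrogen on either side. In the product, O9 stands between Si6 and C8, and the chain from the ring runs through silicon, oxygen, the carbene carbon and the methyl carbon. Energies, geometries and harmonic frequencies alike come from B3LYP-D3(BJ)/def2-SVP, gas phase; the two reaction energies told here are taken between the reactant and the product, each at its lowest located minimum, as the product side's energy less the reactant side's; in this class one molecule becomes another; 298.15 K, every species an ideal gas at 1 atm. A correction of -0.4 kcal/mol leads from this step's reaction energy of 32.4 kcal/mol in electronic energy to 32.0 kcal/mol in free energy. This correction is made of -0.5 kcal/mol in zero-point energy and thermal enthalpy and +0.1 kcal/mol in the entropy term. Across all classes, over 14,077 computed steps in which one molecule becomes another (none larger than 26 non-hydrogen atoms), the corrections centre on a median of 0.0 kcal/mol, with four in five between -1.7 kcal/mol and +2.8 kcal/mol; so a step of no known class is estimated by its electronic reaction energy unchanged, with 2.8 kcal/mol as the margin. Narrowed to this class (105 counted steps) the median correction is -0.8 kcal/mol and four in five fall between -1.5 kcal/mol and -0.1 kcal/mol; this step lies inside that range. The class's rule gives a further step's reaction energy in free energy as its electronic reaction energy less 0.8 kcal/mol, give or take 0.7 kcal/mol, that range's farthest reach from its median; the margins told here describe the correction's spread, not the reaction energy's accuracy. This step by the coarser rule: 32.4 kcal/mol unchanged, against 32.0 kcal/mol from the calculation, a gap of 0.4 kcal/mol, inside that rule's margin of 2.8 kcal/mol. By the class's median, 32.4 kcal/mol less 0.8 kcal/mol, the estimate for this step is 31.6 kcal/mol: a gap of 0.4 kcal/mol to the computed 32.0 kcal/mol, inside the class's margin of 0.7 kcal/mol; here the two rules come equally near.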